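Which bonds have to be made and broken, named by their atoms, in `C1C[N+:2]([O-:8])=[CH:4]C1.[CH2:9]=[O:7]>>C1C[N:2]2[O:8][CH2:9][O:7][C@H:4]2C1`?

As drawn, from left to right, this step is a 1,3-dipolar cycloaddition of a nitrone to a carbonyl group.

What are the two molecules on the left? The nitrone `[O-:8][N+:2]1=[CH:4]CCC1` is a ring of five atoms in which N2 bears a positive formal charge and a double bond to C4, while O8 on N2 bears a negative formal charge. The partner `[CH2:9]=[O:7]` is formaldehyde, with a double bond between C9 and O7.

Which bonds are new? C4-O7 forms, and O8-C9 forms.

Which bonds are gone? No two atoms lose their connection as drawn. C4-N2 drops to a single bond, and O7-C9 drops to a single bond.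

What stands on the right? One molecule, `C1C[C@@H:4]2[O:7][CH2:9][O:8][N:2]2C1`. Its new ring of five atoms, made up of N2, O8, C9, O7 and C4, shares the C4-N2 bond with the original ring. Neither N2 nor O8 carries a formal charge there.

What sits at the reacting atoms? C4 carries one hydrogen, and C9 carries two. The product is drawn with a defined configuration at C4.

The geometries, the harmonic frequencies and the energies all come from one level, B3LYP-D3(BJ)/def2-SVP in the gas phase; the class is one in which two molecules become one; the two reaction energies told here are taken between the separate, relaxed molecules of the two sides, as the product side's energy less the reactant side's. For this step the calculation gives a reaction energy of -21.2 kcal/mol in electronic energy and of -16.0 kcal/mol with zero-point energy: its correction is +5.2 kcal/mol.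

Every vibration keeps some energy even at absolute zero, its zero-point energy; one molecule made from two has more vibrations than the two had together. Leaving the class aside and counting all 22,029 computed steps in which two molecules become one, none larger than 28 non-hydrogen atoms, the corrections have their median at +4.5 kcal/mol; +3.4 kcal/mol to +5.6 kcal/mol holds four in five; so a step of no known class is estimated by its electronic reaction energy plus 4.5 kcal/mol, with 1.1 kcal/mol as the margin. That margin comes from the classes counted, most of them cycloadditions, and holds less often outside them.

For the 36 steps counted in this class alone the correction has a median of +3.9 kcal/mol and spans +3.4 kcal/mol to +4.5 kcal/mol in four cases of five; this step lies over that range. With the class known, add 3.9 kcal/mol to a further step's electronic reaction energy to get the one with zero-point energy, with a margin of 0.6 kcal/mol, as far as that range reaches from the median; such a margin covers the correction alone and says nothing of how accurate either reaction energy is.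

For this step the coarser estimate is -16.7 kcal/mol, the computed value -16.0 kcal/mol: 0.7 kcal/mol away, inside the coarser rule's margin of 1.1 kcal/mol. With the class known, -21.2 kcal/mol plus 3.9 kcal/mol comes to -17.3 kcal/mol, which leaves 1.3 kcal/mol to the computed -16.0 kcal/mol, outside the class's margin of 0.6 kcal/mol; on this step the rule by the count of molecules is the closer of the two.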